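`[Cl:1][C:3][Cl:4].COC(OC)[C:6]#[C:9]c1ccccc1`

Right, what sits where. One partner is C3 with Cl1 and Cl4 on it, and nothing else: two bonds at that carbon, and no hydrogen. The other partner is built around a triple bond between C6 and C9. C6 carries a carbon that holds two methoxy groups and one hydrogen. C9 carries a phenyl ring. The two ends of the triple bond bear different groups, and I keep them apart by their labels.

Now the whole step as drawn: `[Cl:1][C:3][Cl:4].COC(OC)[C:6]#[C:9]c1ccccc1>>COC(OC)[C:6]1=[C:9](c2ccccc2)[C@:3]1([Cl:1])[Cl:4]`.

I read the changes off this line. On the right, C3 is bonded to both C6 and C9. So two bonds form, C3-C6 and C3-C9, and no drawn bond breaks. C6-C9 is drawn triple on the left and double on the right. Cl1-C3 and C3-Cl4 are drawn single on both sides. C6 keeps its carbon with the two methoxy groups, and C9 keeps its phenyl ring. The product as drawn holds a three-membered ring.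

As drawn, from left to right, this step is an addition of a singlet carbene to an alkyne (a cyclopropene forms).

Now I want the path, and I fix my terms for it. Unless something else is named, an energy here is an electronic energy at B3LYP-D3(BJ)/def2-SVP in the gas phase, and a barrier is counted from the complex of the two partners. Also, bond orders are Wiberg bond orders in the IAO basis and charges are IAO charges. The path has a single stage.

I watch C3 and the two carbons it is bonding to, C6 and C9. 26% into the stretch of the path in which the bonds change, the electronic energy at B3LYP-D3(BJ)/def2-SVP in the gas phase stands at 2.9 kcal/mol above the complex of the two partners; C3-C6 is 2.66 Å long (bond order 0.16), C3-C9 is 2.38 Å long (0.17).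

Where does the transition state lie? The transition state lies at 33% of the stretch of the path in which the bonds change.

How high is it? I write down a barrier in electronic energy above the complex of the two partners at B3LYP-D3(BJ)/def2-SVP in the gas phase that comes to 3.1 kcal/mol. Right beside it goes a barrier in electronic energy above the complex of the two partners at ωB97M-V/def2-TZVP//B3LYP-D3(BJ)/def2-SVP in the gas phase that comes to 5.4 kcal/mol.

How far have C3-C6 and C3-C9 come at that point? The two forming bonds have made 20% of their change in bond order at the transition state, on average: by that measure (under 40% early, over 60% late) it is early; where it lies on the way, in per cent of the stretch, is another measure.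

I note that and move on along the path. C3 stays my atom to watch, with C6 and C9 as its partners. 49% into the stretch of the path in which the bonds change, the electronic energy at B3LYP-D3(BJ)/def2-SVP in the gas phase stands at 0.7 kcal/mol above the complex of the two partners; C3-C6 is 2.43 Å long (bond order 0.39), C3-C9 is 1.96 Å long (0.50). At 49% of that stretch the path is not yet at its end: the energy there lies 71.5 kcal/mol above the minimum at the product end of the path. The calculation closes on a reaction energy of -70.8 kcal/mol in electronic energy between the minima at the two ends of the path at B3LYP-D3(BJ)/def2-SVP in the gas phase.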